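`C1CC1[N+:1](=[CH2:6])[O-:5].FC(F)[C:9]1=[CH:3]CCC1`

How high is the barrier for this step, and how far does the number differ from one level of theory to another?

Let us begin with the ring of atoms in which the bonds change: at the saddle point it holds five atoms, N1, C6, C3, C9 and O5. Here is the reaction as drawn: `C1CC1[N+:1](=[CH2:6])[O-:5].FC(F)[C:9]1=[CH:3]CCC1>>FC(F)[C@@:9]12CCC[C@@H:3]1[CH2:6][N:1](C1CC1)[O:5]2`. On the left, N1 carries a cyclopropyl group and a formal positive charge, O5 a formal negative charge, and C6 is a methylene end doubly bonded to N1. The partner has a five-membered carbon ring with a double bond between C3 and C9, and C9 bears the difluoromethyl group. Reading across the arrow, two bonds form: C6-C3 and O5-C9. C6-N1 drops to a single bond, and C3-C9 drops to a single bond. The formal charges are gone in the product, where the old carbon ring now shares C3 and C9 with a new ring.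

The step drawn here, read from left to right, is a 1,3-dipolar cycloaddition of a nitrone to an alkene. The group on the reacting carbon of the ring sits under the dipole's middle atom, and the ring that holds the reacting double bond points away from that atom.

The saddle point and the minima on both sides were optimised at B3LYP-D3(BJ)/def2-SVP. Every other level is a single point on those structures. That leaves three questions for this one saddle point. What barrier does each level give? What reaction energy does each level give? And how large is the shift from the geometry's own level to each of the others?

The setting, unless another is named: electronic energy, B3LYP-D3(BJ)/def2-SVP, the gas phase, with a barrier measured from the separated molecules.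

Take the barrier first. The geometry's own level yields a barrier that comes to 6.4 kcal/mol above the separated molecules, in electronic energy at B3LYP-D3(BJ)/def2-SVP in the gas phase. The first single point gives a barrier that comes to 8.2 kcal/mol above the separated molecules, in electronic energy at M06-2X/6-31G(d)//B3LYP-D3(BJ)/def2-SVP in the gas phase. A further single point brings a barrier that comes to 12.4 kcal/mol above the separated molecules, in electronic energy at ωB97X-D/6-311+G(d,p)//B3LYP-D3(BJ)/def2-SVP in the gas phase. That same method on a second basis set brings a barrier that comes to 14.8 kcal/mol above the separated molecules, in electronic energy at ωB97X-D/def2-TZVP//B3LYP-D3(BJ)/def2-SVP in the gas phase. The remaining single point gives a barrier that comes to 12.4 kcal/mol above the separated molecules, in electronic energy at ωB97M-V/def2-TZVP//B3LYP-D3(BJ)/def2-SVP in the gas phase.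

Now compare the two ends of the path, taking the levels in the same order. The calculation starts from a -36.8 kcal/mol reaction energy between the separate, relaxed molecules of the two sides, in electronic energy at B3LYP-D3(BJ)/def2-SVP in the gas phase. Next comes a -46.5 kcal/mol reaction energy between the separate, relaxed molecules of the two sides, in electronic energy at M06-2X/6-31G(d)//B3LYP-D3(BJ)/def2-SVP in the gas phase. The third level yields a -38.8 kcal/mol reaction energy between the separate, relaxed molecules of the two sides, in electronic energy at ωB97X-D/6-311+G(d,p)//B3LYP-D3(BJ)/def2-SVP in the gas phase. Its partner on the second basis set yields a -36.7 kcal/mol reaction energy between the separate, relaxed molecules of the two sides, in electronic energy at ωB97X-D/def2-TZVP//B3LYP-D3(BJ)/def2-SVP in the gas phase. The series closes with a -40.8 kcal/mol reaction energy between the separate, relaxed molecules of the two sides, in electronic energy at ωB97M-V/def2-TZVP//B3LYP-D3(BJ)/def2-SVP in the gas phase.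

That brings us to the shifts in the barrier, counted against the geometry's own level. For the first single point, from B3LYP-D3(BJ)/def2-SVP to M06-2X/6-31G(d)//B3LYP-D3(BJ)/def2-SVP the barrier, counted from the separated molecules, rises by 1.8 kcal/mol; both barriers are in electronic energy in the gas phase. For the next, from B3LYP-D3(BJ)/def2-SVP to ωB97X-D/6-311+G(d,p)//B3LYP-D3(BJ)/def2-SVP the barrier, counted from the separated molecules, rises by 6.0 kcal/mol; both barriers are in electronic energy in the gas phase. On the second basis set, from B3LYP-D3(BJ)/def2-SVP to ωB97X-D/def2-TZVP//B3LYP-D3(BJ)/def2-SVP the barrier, counted from the separated molecules, rises by 8.4 kcal/mol; both barriers are in electronic energy in the gas phase. And for the remaining single point, from B3LYP-D3(BJ)/def2-SVP to ωB97M-V/def2-TZVP//B3LYP-D3(BJ)/def2-SVP the barrier, counted from the separated molecules, rises by 6.0 kcal/mol; both barriers are in electronic energy in the gas phase.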